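The bonds to be made and broken, named by the atom labels, are read off `N=[C:2]=[CH:9]/[CH:8]=[CH:4]/N>>[H]/N=[C:2]1\[CH:9]=[CH:8][CH:4]1N`. This step is classed by the bonds that change in it: a carbon-carbon bond forms, a carbon-carbon single bond becomes a double bond and two carbon-carbon double bonds become single bonds; the other members are steps that start from one molecule, taken from a public data set and computed anew, that share this pattern. For the class it counts which bonds change and which of them share an atom, nothing else in the molecule; no member has more than 10 non-hydrogen atoms.

The reactant is a ketenimine on an open chain of four carbons, C2, C9, C8 and C4. C2 carries a double bond to a nitrogen that bears one hydrogen, and a double bond to C9. C9 and C8 each bear one hydrogen and are joined by a single bond. C8 is double-bonded to C4, and C4 bears one hydrogen and an amino group. The two ends of the carbon chain are C2 and C4: C4-C2 forms, the one new bond of the step, and no bond breaks. C9-C2 drops to a single bond, C4-C8 drops to a single bond, and C8-C9 rises to a double bond. The product is a four-membered carbocycle, a cyclobutene ring with its double bond between C8 and C9. In this ring C2 carries the imine nitrogen by a double bond outside the ring, and C4 is a saturated carbon bearing the amino group and one hydrogen.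

One level throughout, B3LYP-D3(BJ)/def2-SVP, gas phase, geometries and harmonic frequencies included; in this class one molecule passes through the saddle point; each barrier is taken from the minimum at the reactant end of the path. Zero-point energy is what a molecule's vibrations keep at absolute zero; a barrier takes in its change from starting point to saddle point. This step has an electronic barrier of 31.4 kcal/mol; with zero-point energy it stands at 30.8 kcal/mol: a correction of -0.6 kcal/mol. 344 steps of the class are counted: their median correction is -1.3 kcal/mol, and four of five run from -1.8 kcal/mol to -0.8 kcal/mol; this step's correction lies over that range. An estimate for a further step of the class: its electronic barrier with 1.3 kcal/mol taken off, give or take 0.5 kcal/mol; at least four counted steps in five bear that out. On this step the rule predicts 30.1 kcal/mol, the calculation finds 30.8 kcal/mol, 0.7 kcal/mol away, outside the margin.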